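`Cl[C:3]#[N+:9][O-:4].COc1ccc(C[C:8]#[CH:5])cc1`

The chlorine atom sits on C3, and C3 is triply bonded to N9, which carries O4: in `Cl[C:3]#[N+:9][O-:4]` the formal positive charge stands on N9 and the formal negative charge on O4. In `COc1ccc(C[C:8]#[CH:5])cc1` the triple bond runs between C5 and C8. C5 is the terminal carbon and carries a hydrogen. C8 carries a methylene group, and that group links it to a benzene ring with a methoxy group in the para position.

The whole step as drawn is `Cl[C:3]#[N+:9][O-:4].COc1ccc(C[C:8]#[CH:5])cc1>>COc1ccc(C[c:8]2[o:4][n:9][c:3](Cl)[cH:5]2)cc1`. The step drawn here, read from left to right, is a 1,3-dipolar cycloaddition of a nitrile oxide to an alkyne.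

Two bonds form: C3-C5 and O4-C8. C3, the carbon with the chlorine, joins C5, the carbon with the hydrogen, and O4 joins C8, the carbon with the methylene group. The product holds a ring of five atoms, made up of C3, N9, O4, C8 and C5. The former triple bonds C3-N9 and C5-C8 both stand in that ring, with N9-O4 beside them. The chlorine stays on C3 and the hydrogen on C5, and the methoxy-bearing ring stands outside the new ring.

The drawing gives connections and formal charges alone. Heights and places along the path have to come from the calculation. What follows is electronic energy at B3LYP-D3(BJ)/def2-SVP in the gas phase wherever nothing else is named, with each barrier counted from the complex of the two partners. By bond order is meant the Wiberg bond order in the IAO basis.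

Where does the transition state lie? The transition state lies at 18% of the stretch of the path in which the bonds change. The atoms to watch are C3, C5, O4 and C8: at 18% of the stretch of the path in which the bonds change the electronic energy at B3LYP-D3(BJ)/def2-SVP in the gas phase is 13.9 kcal/mol above the complex of the two partners, with C3-C5 at 2.28 Å (bond order 0.22), O4-C8 at 2.50 Å (0.14).

How far have the two new bonds come at that point? The two forming bonds have made 15% of their change in bond order at the transition state, on average: by that measure (under 40% early, over 60% late) it is early; where it lies on the way, in per cent of the stretch, is another measure.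

How high is the barrier? The calculation finds a barrier in electronic energy above the complex of the two partners at B3LYP-D3(BJ)/def2-SVP in the gas phase that comes to 13.9 kcal/mol, right beside a barrier in electronic energy above the complex of the two partners at ωB97M-V/def2-TZVP//B3LYP-D3(BJ)/def2-SVP in the gas phase that comes to 16.4 kcal/mol. The path has a single stage.

Which lengths do C3-C5 and O4-C8 reach on the far side of the barrier? At 99% of the stretch of the path in which the bonds change the electronic energy at B3LYP-D3(BJ)/def2-SVP in the gas phase is 69.4 kcal/mol below the complex of the two partners, with C3-C5 at 1.47 Å (bond order 1.19), O4-C8 at 1.45 Å (1.06). At 99% of that stretch the path is not yet at its end: the energy there lies 15.9 kcal/mol above the minimum at the product end of the path. The step as a whole has a reaction energy of -85.3 kcal/mol in electronic energy between the minima at the two ends of the path at B3LYP-D3(BJ)/def2-SVP in the gas phase.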